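Start with the drawing, `CC(C)(C)O[C:3]1=[CH:8][C:4](=O)[C@@H:6]1C#N`: a four-membered ring that carries a ketone, a tert-butoxy group and a cyano group. C3 holds the tert-butoxy group through its oxygen and is double-bonded to C8, which has one hydrogen. C4 is the ketone carbon, joined to C8 on one side and to C6 on the other. C6 is the saturated ring carbon, a stereocentre with one hydrogen and the cyano group, and it is also bonded to C3.

Now open the ring. C4-C6 breaks. C4-C8 rises to a double bond, and the former ketone carbon becomes a ketene carbon, bonded only to its oxygen and to C8. C3-C6 rises to a double bond, and C8-C3 drops to a single bond. The tert-butoxy group, the cyano group and the oxygen on C4 all stay where they were. Drawn toward the E-alkene, the opening is `CC(C)(C)O[C:3]1=[CH:8][C:4](=O)[C@@H:6]1C#N>>CC(C)(C)O/[C:3]([CH:8]=[C:4]=O)=[CH:6]/C#N`.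

Both paths change the same bonds. The fork lies in the geometry at the C3-C6 double bond of the product. C3 ends up with the tert-butoxy group and the ketene arm, and C6 with the hydrogen and the cyano group. In the E-alkene, `CC(C)(C)O/C(C=C=O)=C/C#N`, the cyano group stands across the double bond from the tert-butoxy group, on the side of the ketene arm. In the Z-alkene, `CC(C)(C)O/C(C=C=O)=C\C#N`, the cyano group stands on the side of the tert-butoxy group.

The forecaster reasoned that the cyano group would swing inward on the way to the E-alkene and outward on the way to the Z-alkene. It thought of the cyano group as a small linear pi acceptor that could take up density from the filled orbital of the opening ketene unit. It judged that the inward turn should carry little penalty for so small a group. The outward turn was thought to bring the cyano group toward the tert-butoxy group and add a penalty. The forecaster expected that the E-alkene path would have the lower barrier. It also guessed a figure for the gap between the two barriers.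

What follows is electronic energy at ωB97M-V/def2-TZVP on geometries from B3LYP-D3(BJ)/def2-SVP in the gas phase wherever nothing else is named, with each barrier counted from the minimum at the reactant end of the path. The blind forecast that the E-alkene path would have the lower barrier does not hold: the barrier in electronic energy above the minimum at the reactant end of the path at ωB97M-V/def2-TZVP//B3LYP-D3(BJ)/def2-SVP in the gas phase on the Z-alkene path, 20.6 kcal/mol, is lower than that on the E-alkene path, 22.8 kcal/mol. As to the size of the gap, the blind forecast of 2.0 kcal/mol for the gap by which the E-alkene path would lie below the other, both barriers taken in electronic energy above the minimum at the reactant end of the path at ωB97M-V/def2-TZVP//B3LYP-D3(BJ)/def2-SVP in the gas phase, came out 4.2 kcal/mol too large.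

Putting the two barriers side by side, the barrier in electronic energy above the minimum at the reactant end of the path at ωB97M-V/def2-TZVP//B3LYP-D3(BJ)/def2-SVP in the gas phase of the E-alkene path lies 2.2 kcal/mol above that of the Z-alkene path. The Z-alkene path is favoured over the E-alkene path, of the paths computed.

What do the two saddle points look like? Next come the bonds and atoms there, and here by bond order is meant the Wiberg bond order in the IAO basis, by charge the IAO charge, at B3LYP-D3(BJ)/def2-SVP. On position along the path, the transition state is late in both paths. For the two atoms of the breaking bond, the two paths are about the same in the charge on C4 and the charge on C6, all at the transition state.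

At the product end of each path, the reaction energy in electronic energy between the minima at the two ends of the path at ωB97M-V/def2-TZVP//B3LYP-D3(BJ)/def2-SVP in the gas phase on the Z-alkene path, 2.0 kcal/mol, and that on the E-alkene path, 2.2 kcal/mol, are about the same. The same two saddle points also carry a 19.7 kcal/mol barrier in electronic energy above the minimum at the reactant end of the path at B3LYP-D3(BJ)/def2-SVP in the gas phase on the E-alkene path and a 16.5 kcal/mol barrier in electronic energy above the minimum at the reactant end of the path at B3LYP-D3(BJ)/def2-SVP in the gas phase on the Z-alkene path.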